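When someone quotes the barrier of a step, which number do they mean, given that one saddle point can be described by several?

Start with the bonds in `Clc1ccc(C[C:8][F:1])cc1.CC[SiH3:4]>>CC[SiH2:4][C@H:8](Cc1ccc(Cl)cc1)[F:1]`: C8-Si4 and C8-H4 form, and Si4-H4 breaks. The step drawn here, read from left to right, is an insertion of a singlet carbene into the Si-H bond of a hydrosilane.

Now read the structures with me. On the left, C8 has two neighbours, F1 and a methylene carbon that leads to the chlorinated benzene ring. Si4 carries an ethyl group and three hydrogens, and H4 is the hydrogen that has to travel. On the right, C8 has four neighbours: F1, the methylene carbon, Si4 and the former H4.

That makes your question concrete. How high is the saddle point above the starting complex? What becomes of that height when zero-point energy, enthalpy and free energy take over from the bare electronic energy? And what does the treatment of low modes or the standard state do to it?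

Each answer below is correct for its own kind of energy, so keep the description with the number whenever you quote it. One convention comes before any value: the setting, unless another is named: electronic energy, ωB97M-V/def2-TZVP//B3LYP-D3(BJ)/def2-SVP, the gas phase, with a barrier measured from the complex of the two partners. For this step the calculation gives a 1.3 kcal/mol barrier at ωB97M-V/def2-TZVP//B3LYP-D3(BJ)/def2-SVP in the gas phase, in electronic energy, above the complex of the two partners.

Take the next kinds one at a time. With zero-point energy counted, the step has a 1.7 kcal/mol barrier at ωB97M-V/def2-TZVP//B3LYP-D3(BJ)/def2-SVP in the gas phase, in electronic energy with zero-point energy, above the complex of the two partners. Seen as a shift, the barrier, counted from the complex of the two partners, moves by 0.4 kcal/mol when electronic energy with zero-point energy takes the place of electronic energy at B3LYP-D3(BJ)/def2-SVP in the gas phase: the two values count as about the same.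

The enthalpy of activation is the difference in enthalpy between the saddle point and the starting point, with the vibrational and thermal energy of both counted in. Here the step comes out with a 0.8 kcal/mol barrier at ωB97M-V/def2-TZVP//B3LYP-D3(BJ)/def2-SVP in the gas phase, in enthalpy, above the complex of the two partners. Seen as a shift, the barrier, counted from the complex of the two partners, moves by 0.5 kcal/mol when enthalpy takes the place of electronic energy at B3LYP-D3(BJ)/def2-SVP in the gas phase: the two values count as about the same.

Now go to free energy, treating every mode as harmonic. This treatment gives a 3.4 kcal/mol barrier at ωB97M-V/def2-TZVP//B3LYP-D3(BJ)/def2-SVP in the gas phase, in free energy (harmonic, 1 atm), above the complex of the two partners. Seen as a shift, the barrier, counted from the complex of the two partners, rises by 2.1 kcal/mol when free energy (harmonic, 1 atm) takes the place of electronic energy at B3LYP-D3(BJ)/def2-SVP in the gas phase.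

Then turn to the low modes. Their treatment after Grimme yields a 2.8 kcal/mol barrier at ωB97M-V/def2-TZVP//B3LYP-D3(BJ)/def2-SVP in the gas phase, in free energy (low modes after Grimme, 1 atm), above the complex of the two partners.

The standard state is the last choice on our way. With that choice made as well, the calculation arrives at a 2.8 kcal/mol barrier at ωB97M-V/def2-TZVP//B3LYP-D3(BJ)/def2-SVP in the gas phase, in free energy (low modes after Grimme, 1 M), above the complex of the two partners. The harmonic treatment, under the same standard state, stands at a 3.4 kcal/mol barrier at ωB97M-V/def2-TZVP//B3LYP-D3(BJ)/def2-SVP in the gas phase, in free energy (harmonic, 1 M), above the complex of the two partners.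

So much for the climb; where does the step lead?

The path has a -78.2 kcal/mol reaction energy at B3LYP-D3(BJ)/def2-SVP in the gas phase, in electronic energy, between the minima at the two ends of the path.

The step shows a -77.4 kcal/mol reaction energy at ωB97M-V/def2-TZVP//B3LYP-D3(BJ)/def2-SVP in the gas phase, in electronic energy, between the minima at the two ends of the path.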